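The cyclopropyl member: `c1ccc([C:3]2=[N:5][C@H:2](C3CC3)[CH2:6]2)cc1>>c1ccc([C:3](/[N:5]=[CH:2]\C2CC2)=[CH2:6])cc1`. The 3-pyridyl member: `c1ccc([C:3]2=[N:5][C@H:2](c3cccnc3)[CH2:6]2)cc1>>c1ccc([C:3](/[N:5]=[CH:2]\c2cccnc2)=[CH2:6])cc1`. Taken from left to right as drawn, each of the two reactions is a four-electron ring opening of a 1-azetine.

One group changes between the two: the group on C2 is a cyclopropyl ring in the cyclopropyl member and a 3-pyridyl ring in the 3-pyridyl member. The left-hand side of each is a four-membered ring holding one nitrogen and three carbons, with a phenyl group on one ring carbon. Round that ring: C3 carries the phenyl group and is double-bonded to N5, N5 is joined to C2, C2 to C6, and C6 back to C3. The right-hand side of each is an open chain: C6 is a terminal methylene on C3, C3 links to N5, and N5 links to C2, which carries one hydrogen and the varied group. In both members C6-C2 breaks, and that bond is gone from the right-hand side. C6-C3 rises to a double bond. N5-C2 rises to a double bond. C3-N5 drops to a single bond. On both sides the varied group sits directly on C2, an atom whose bonds change: C2 is a drawn stereocentre in the ring on the left-hand side and a doubly bonded carbon on the right-hand side. The cyclopropyl group is a three-carbon ring joined through one of its carbons. In the 3-pyridyl group the pyridine nitrogen lies three bonds from C2.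

Either member's reaction energy is a difference between the reactant and the product, each at its lowest located minimum: right-hand side less left-hand side; which member has the lower, that is the more negative, reaction energy is said only for differences above 1.0 kcal/mol; neither the kind of energy nor the medium changes: each number is an electronic reaction energy in the gas phase; structures are not part of the comparison: reactants and products are those optimised at B3LYP-D3(BJ)/def2-SVP for both levels.

For the reaction energy at M06-2X/def2-TZVP the calculation returns -2.2 kcal/mol for the cyclopropyl member and 0.2 kcal/mol for the 3-pyridyl member; the cyclopropyl member's reaction energy is the lower of the two, by 2.4 kcal/mol.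

At ωB97M-V/def2-TZVP the cyclopropyl member shows a reaction energy of 0.0 kcal/mol, the 3-pyridyl member one of 2.2 kcal/mol: the cyclopropyl member is lower in reaction energy by 2.2 kcal/mol.

The difference, the 3-pyridyl member's reaction energy less the cyclopropyl member's, is itself a reaction energy: that of a formal exchange, the 3-pyridyl member's reaction run forwards and the cyclopropyl member's run backwards.

The step from M06-2X/def2-TZVP to ωB97M-V/def2-TZVP changes the reaction energy of the cyclopropyl member by +2.2 kcal/mol and that of the 3-pyridyl member by +2.0 kcal/mol: the difference goes from +2.4 kcal/mol to +2.2 kcal/mol, a change of 0.2 kcal/mol.

For 399 counted pairs from 336 reactions of the class, one reaction energy shifts by 2.1 kcal/mol and a pair's difference by 0.2 kcal/mol (median sizes); in eight pairs out of ten the difference changes by 0.6 kcal/mol at most; ranking is possible at M06-2X/def2-TZVP for 296 pairs: at ωB97M-V/def2-TZVP the ranking comes out the same in 273, opposite in none, too close to call in 23; the pairs counted for the class include this pair.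

Given a further pair from this class, the difference at M06-2X/def2-TZVP serves as the estimate at ωB97M-V/def2-TZVP, to within 0.6 kcal/mol eight times out of ten; the ranking is kept in 273 of 296 ranked pairs; single reaction energies are shifted at least twice as much, 2.1 kcal/mol against 0.2 kcal/mol in the median; the accuracy of either level is not what these counts test.

The rule, applied to this pair, misses by 0.2 kcal/mol, within the 0.6 kcal/mol allowed; the ranking is the same both times: the cyclopropyl member lies lower at M06-2X/def2-TZVP and at ωB97M-V/def2-TZVP.

How often such an estimate holds was counted on some computed cases of the class; for further cases it may hold less often.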